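What does it do to a four-membered transition state when the one carbon that trades a carbon neighbour for a nitrogen neighbour carries an ethyl group in place of a hydrogen?

Let us put both reactions on the board. The hydrogen member is `C[NH:8][C:2](=[O:6])[CH2:3][CH:9]=O>>[O:6]=[C:2]=[CH2:3].C[NH:8][CH:9]=O`, and the ethyl member is `CC[C:9](=O)[CH2:3][C:2](=[O:6])[NH:8]C>>[O:6]=[C:2]=[CH2:3].CC[C:9](=O)[NH:8]C`. In each of them we see the same skeleton: an amide nitrogen N8 on C2, the methylene C3 next to it, and then the carbonyl carbon C9. Three bonds have to be redrawn. N8-C9 forms. C3-C9 breaks. N8-C2 breaks. What leaves is the ketene `[CH2:3]=[C:2]=[O:6]`, and what remains is an amide, `C[NH:8][CH:9]=O` in one case and `CC[C:9](=O)[NH:8]C` in the other. The reacting atoms N8, C2, C3 and C9 close a ring of four.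

The group that we vary sits directly on C9, an atom of that ring, the one that receives the nitrogen and gives up the methylene carbon. How high is the climb in each case? How far have the bonds at C9 come at the top? What charge sits on C9 there? Where does the step end?

We need a convention for the energies: what follows is electronic energy at ωB97M-V/def2-TZVP on geometries from B3LYP-D3(BJ)/def2-SVP in the gas phase wherever nothing else is named, with each barrier counted from the minimum at the reactant end of the path. For the climb the calculation gives a plain answer: going from the hydrogen member to the ethyl member raises the barrier in electronic energy above the minimum at the reactant end of the path at ωB97M-V/def2-TZVP//B3LYP-D3(BJ)/def2-SVP in the gas phase by 2.0 kcal/mol, from 57.5 kcal/mol to 59.5 kcal/mol.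

Now we look at the two saddle points, and again a convention comes along: by bond order is meant the Wiberg bond order in the IAO basis, by charge the IAO charge, at B3LYP-D3(BJ)/def2-SVP. The two bonds at C9 are where we ask next, and the calculation finds that at the transition state of the hydrogen member, C3-C9 and N8-C9 are about equally far along. Setting the two members side by side, the calculation finds that the two members are about the same in the share of its change in bond order that N8-C9 has made, the share of its change in bond order that C3-C9 has made, the share of its change in bond order that N8-C2 has made, the charge on C3, the charge on C2 and the charge on N8, all at the transition state. As for the place of the saddle point along the path, the transition state is central in both members.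

That leaves the substituted atom itself. According to the calculation, the charge on C9 at the transition state of the hydrogen member, 0.28 e, is more negative than that at the transition state of the ethyl member, 0.41 e.

Finally we ask where the step ends, and the calculation finds that the reaction energy in electronic energy between the minima at the two ends of the path at ωB97M-V/def2-TZVP//B3LYP-D3(BJ)/def2-SVP in the gas phase for the ethyl member, 25.4 kcal/mol, is higher than that for the hydrogen member, 22.3 kcal/mol.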